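Which groups sit on the reacting atoms of `CC(C)/[CH:2]=[S+:8]/[O-:6].CS(=O)(=O)[C:9](C)=[CH2:4]>>CC(C)[C@@H:2]1[S:8][O:6][C@:9](C)(S(C)(=O)=O)[CH2:4]1`? C2 carries an isopropyl group and one hydrogen, and it is double-bonded to S8. S8 bears a formal positive charge and holds O6, which bears a formal negative charge. C9 carries a methyl group and a methylsulfonyl group, and it is double-bonded to C4, a methylene end.

The step drawn here, read from left to right, is a 1,3-dipolar cycloaddition of a sulfine (a thiocarbonyl oxide) to an alkene.

What has to change can be read off the drawing: C2-C4 and O6-C9 form, and C2-S8 and C4-C9 each drop to a single bond. A ring of five atoms closes, made of C2, S8, O6, C9 and C4.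

How high should the climb be? The forecaster reasoned that the methylsulfonyl group on C9 should lower the alkene's empty orbital and speed attack by the carbon end of the dipole. It argued that the two groups on C9 would hinder the forming O6-C9 bond. It reasoned that a weak sulfur-oxygen bond should keep the cost of distorting the dipole small, but it was mistaken to call that bond weak, since in a sulfine the bond is short and strong. The forecaster concluded that activation and hindrance would set the barrier between them.

And the energy of the whole step? The forecaster reasoned that two sigma bonds replacing two pi bonds should be strongly downhill. It expected the weak sulfur-oxygen single bond and the quaternary carbon of the product to give some of that back.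

Before any figure, one thing has to be fixed: unless something else is named, an energy here is an electronic energy at ωB97M-V/def2-TZVP on geometries from B3LYP-D3(BJ)/def2-SVP in the gas phase, and a barrier is counted from the separated molecules. How high is the saddle point on that count? The calculation finds a barrier of 14.8 kcal/mol in electronic energy above the separated molecules at ωB97M-V/def2-TZVP//B3LYP-D3(BJ)/def2-SVP in the gas phase. The blind forecast of 15.0 kcal/mol for the barrier in electronic energy above the separated molecules at ωB97M-V/def2-TZVP//B3LYP-D3(BJ)/def2-SVP in the gas phase was 0.2 kcal/mol too high, which counts as a hit.

Is a bare electronic energy all that has to be known? Zero-point energy is the vibrational energy that a molecule keeps even in its lowest vibrational state. With that term included, the step has a barrier of 16.2 kcal/mol in electronic energy with zero-point energy above the separated molecules at ωB97M-V/def2-TZVP//B3LYP-D3(BJ)/def2-SVP in the gas phase.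

What does enthalpy make of it? The step shows a barrier of 15.6 kcal/mol in enthalpy above the separated molecules at ωB97M-V/def2-TZVP//B3LYP-D3(BJ)/def2-SVP in the gas phase.

Free energy is the next thing to ask about, and the harmonic treatment comes first. The saddle point has a barrier of 29.8 kcal/mol in free energy (harmonic, 1 atm) above the separated molecules at ωB97M-V/def2-TZVP//B3LYP-D3(BJ)/def2-SVP in the gas phase. Going from electronic energy to free energy (harmonic, 1 atm) at B3LYP-D3(BJ)/def2-SVP in the gas phase raises the barrier, counted from the separated molecules, by 15.0 kcal/mol.

Are the low modes a worry? Treated after Grimme, they give a barrier of 30.4 kcal/mol in free energy (low modes after Grimme, 1 atm) above the separated molecules at ωB97M-V/def2-TZVP//B3LYP-D3(BJ)/def2-SVP in the gas phase.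

Which standard state is meant? The harmonic route gives a barrier of 27.9 kcal/mol in free energy (harmonic, 1 M) above the separated molecules at ωB97M-V/def2-TZVP//B3LYP-D3(BJ)/def2-SVP in the gas phase. The low-mode route gives a barrier of 28.5 kcal/mol in free energy (low modes after Grimme, 1 M) above the separated molecules at ωB97M-V/def2-TZVP//B3LYP-D3(BJ)/def2-SVP in the gas phase.

Where does the step lead? The step has a -37.9 kcal/mol reaction energy in electronic energy between the separate, relaxed molecules of the two sides at ωB97M-V/def2-TZVP//B3LYP-D3(BJ)/def2-SVP in the gas phase. The blind forecast of -31.0 kcal/mol for the reaction energy in electronic energy between the separate, relaxed molecules of the two sides at ωB97M-V/def2-TZVP//B3LYP-D3(BJ)/def2-SVP in the gas phase was 6.9 kcal/mol too high. The path has a -29.8 kcal/mol reaction energy in electronic energy between the minima at the two ends of the path at ωB97M-V/def2-TZVP//B3LYP-D3(BJ)/def2-SVP in the gas phase. The same path has a -38.1 kcal/mol reaction energy in electronic energy between the minima at the two ends of the path at B3LYP-D3(BJ)/def2-SVP in the gas phase.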